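Which bonds have to be made and broken in `CCC(C)(C)[C:7]#[CH:8].C[BH:3]C>>CCC(C)(C)[C:7](=[CH2:8])[B:3](C)C`, and what stands at the reacting atoms on each side? As drawn, from left to right, this step is a hydroboration of an alkyne by a free monomeric borane, boron and hydrogen adding to one side over four centres. C7-B3 and C8-H3 have to be made, and B3-H3 has to be broken. Two molecules stand on the left. One, `[CH:8]#[C:7]C(C)(C)CC`, is a terminal alkyne: C8 is the alkyne end and carries one hydrogen, and C7, its partner in the triple bond, carries a carbon that bears two methyl groups and an ethyl group. C7 itself has no hydrogen on either side of the step. The other molecule, `C[BH:3]C`, is dimethylborane: B3 carries two methyl groups and H3. One molecule stands on the right, `[CH2:8]=[C:7]([B:3](C)C)C(C)(C)CC`, an alkenylborane. In it H3 has passed from B3 to C8, which now carries two hydrogens and forms a methylene end. C7 and C8 are joined there by a double bond. B3 has C7 and its two methyl groups as its three substituents, and C7 bears the boron and the branched carbon side by side. Every atom on both sides is drawn without a formal charge. Reaction energies are differences between the separate, relaxed molecules of the two sides; both levels are run on one set of geometries, from B3LYP-D3(BJ)/def2-SVP; the comparison is of electronic energies in the gas phase. The reaction energy of this step is -47.7 kcal/mol at B3LYP-D3(BJ)/def2-SVP, -43.2 kcal/mol at B3LYP-D3(BJ)/def2-TZVP; that is a shift of +4.5 kcal/mol. In this class, with 104 steps counted, the shift has a median of +4.4 kcal/mol, eight of ten from +4.0 kcal/mol to +5.3 kcal/mol; among those counted, this step lies inside that span. On a further step of the class, the class's rule gives that step's reaction energy at B3LYP-D3(BJ)/def2-TZVP as the one at B3LYP-D3(BJ)/def2-SVP plus 4.4 kcal/mol; 0.9 kcal/mol is the margin (how far that span reaches from its median); it is the shift's spread that the margin measures: how near either level comes to the true value is another matter. This step by the rule: -47.7 kcal/mol plus 4.4 kcal/mol comes to -43.3 kcal/mol; the value computed at B3LYP-D3(BJ)/def2-TZVP is -43.2 kcal/mol; the two values lie 0.1 kcal/mol apart, inside the margin.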